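In `c1cc(F)ccc1C(c1ccc(F)cc1)CCCCNC(N(c1ccc(Cl)c(N)[c:1]1)C[CH:6]=[CH2:5])=O>>Fc1ccc(C(CCCCNC(=O)N2C[CH:6][CH2:5][c:1]3c2ccc(c3N)Cl)c2ccc(F)cc2)cc1` one new bond, C5-C1, has to form, and C5-C6 falls to a single bond; no drawn bond breaks. C1 is the ring carbon that carries the unpaired electron and bears no hydrogen. Its two ring neighbours hold the amino group and the nitrogen with the allyl group, and the chlorine stands on the ring carbon next to the amino-bearing one. C5 is the terminal methylene of the allyl group. C6 is its inner carbon, joined through a further methylene to that nitrogen, which also carries the carbonyl group and, beyond it, the chain with the two fluorophenyl rings. In kind, the step is a six-membered ring closure by an aryl radical on an allyl group. The new ring in the product contains C1, C5, C6, the methylene, the nitrogen and the benzene carbon bonded to that nitrogen, and the unpaired electron sits on C6.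

How close are C5 and C1 at the saddle point, and how much of the double bond between C5 and C6 is given up there? The double bond appears with C5-C6 at 1.32 Å at the path's start. The optimised structures give a C5-C1 distance of 2.33 Å at the saddle, alongside C5-C6 measuring 1.35 Å at the saddle point. For the finished ring, the calculation gives C5-C1 at 1.51 Å in the path's last minimum, with C5-C6 at 1.49 Å at the path's product end.

How high is the barrier to this closure, and how far below the reactant does the product lie? The neural network potential OrbMol v2 yielded the energies and geometries. From here on, the zero is the starting minimum, in gas-phase free energy (low modes after Grimme, 298 K, 1 atm). The closure has a 5.0 kcal/mol barrier. The step comes out with a -38.2 kcal/mol reaction energy from start to end of the path. The barrier belongs to one starting conformer. The potential was built to copy ωB97M-V with def2-TZVPD.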